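Which bonds have to be made and broken in `C1CC(C)(C)[C@@H]2[C@@](C)(C1)[C@@H](C(=CC2=O)C)[CH:8]=[O:6].C1CC[C@H]([N:1]1[C:10]1CCCC[CH:3]=1)[C:9]([OH:11])=O>>CC1(C)CCC[C@@]2([C@@H]1C(=O)C=C(C)[C@H]2[C@@H:8]([C@@H:3]1/[C:10](=[N+:1]2/CCC[C@H]2[C:9]([O-:11])=O)CCCC1)[OH:6])C`? Comparing the two sides, C8-C3 forms, O6-H11 forms and H11-O11 breaks. In kind, the step is an addition of a proline enamine to an aldehyde. The drawn structures also show that C10-C3 becomes a single bond, N1-C10 rises to a double bond and C8-O6 turns into a single bond. In the product N1 bears a formal positive charge, O11 bears a formal negative charge, and the former H11 is bonded to O6.

A sceptic asks what has to be known before anyone quotes a height for this saddle point. How high is it? In which kind of energy? Counted from where? Each of these has to be settled before a number means anything.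

For a first figure, barriers start from the separated molecules, as gas-phase electronic energy, if nothing else is said. Both energies and geometries were computed with the neural network potential OrbMol v2. How high, on that footing, is the saddle point? The step shows a 10.0 kcal/mol barrier above the separate molecules, in electronic energy. The barrier is that of a single starting conformer.

What has to be known next is the kind of energy. The treatment of low modes after Grimme gives each vibration an entropy between that of a harmonic oscillator and that of a free rotor, and the softer the vibration, the closer to the rotor, while zero-point energy and enthalpy stay harmonic. With that treatment, the step shows a 26.4 kcal/mol barrier above the separate molecules, in free energy (1 atm, 298 K, Grimme's treatment of low modes). Seen as a shift, the barrier from the separate molecules goes up by 16.4 kcal/mol once free energy replaces electronic energy.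

From where is the barrier counted? Two partners offer two zeros, and a careful reader asks how far apart these lie. The electronic barrier is 9.9 kcal/mol higher from the complex of the two partners than from the separate molecules. The same saddle point carries a 19.9 kcal/mol barrier above the complex of both partners, in electronic energy. Beside it stands a 21.7 kcal/mol barrier above the complex of both partners, in free energy.

Where does the step lead? It has a reaction energy that comes to -1.9 kcal/mol between the path's two minima (the zero here is the complex, not the isolated molecules), in electronic energy. The potential was fitted to ωB97M-V with def2-TZVPD. The energy of the saddle point was lowered by three tenths of a kcal/mol, to agree with DFT on similar steps.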